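`O=[C:5]=[CH:8]Cl.CC(C)[CH:9]=[O:2]`

Which bonds have to be made and broken among C5, C8, C9 and O2? Read them off the reaction: `O=[C:5]=[CH:8]Cl.CC(C)[CH:9]=[O:2]>>CC(C)[C@H:9]1[C@@H:8](Cl)[C:5](=O)[O:2]1`. As drawn, from left to right, this step is a [2+2] cycloaddition of a ketene with a carbonyl compound to a beta-lactone. On the left you have two molecules. The ketene is chloroketene: C5 stands between its own oxygen and C8, with a double bond to each, and C8 carries the chlorine and a hydrogen. Its partner is an aldehyde, in which C9 carries a hydrogen and an isopropyl group and has a double bond to O2. What is new on the right? The bond C8-C9 forms, and the bond C5-O2 forms. And what is gone? The double bond C8-C5 drops to a single bond, and the double bond C9-O2 drops to a single bond. The product is one molecule with a ring of four atoms, the lactone. In it, C5 is the carbonyl carbon, and C8 and C9 are drawn as stereocentres. The comparison is of electronic energies in the gas phase; a reaction energy is the difference between the separate, relaxed molecules of the two sides; both levels are run on one set of geometries, from B3LYP-D3(BJ)/def2-SVP. From M06-2X/def2-TZVP to ωB97M-V/def2-TZVP this step's reaction energy goes from -37.2 kcal/mol to -38.5 kcal/mol; the shift is -1.3 kcal/mol. Among the 383 steps counted for this class, the same change of level shifts the reaction energy by -1.7 kcal/mol in the median, by -2.2 kcal/mol to -1.2 kcal/mol in eight of ten; this step is among those counted and lies inside that span. As to a further step of the class, its reaction energy at M06-2X/def2-TZVP less 1.7 kcal/mol stands for the one at ωB97M-V/def2-TZVP, usually to within 0.5 kcal/mol (how far the span above reaches from its median); such a margin covers the move from one level to the other and says nothing of the error left at the second. This step by the rule: -37.2 kcal/mol less 1.7 kcal/mol comes to -38.9 kcal/mol; at ωB97M-V/def2-TZVP the calculation gives -38.5 kcal/mol; 0.4 kcal/mol apart, inside the margin.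

How often such an estimate holds was counted on some computed cases of the class; for further cases it may hold less often.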